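`CC(=O)[C@@H]1C[N:8]([Si:1](C)(C)C)[C:2]1=[O:4]`

A trimethylsilyl group sits on N8, and a carbonyl oxygen, O4, sits on the neighbouring carbon C2, in the step `CC(=O)[C@@H]1C[N:8]([Si:1](C)(C)C)[C:2]1=[O:4]>>CC(=O)[C@@H]1C[N:8]=[C:2]1[O:4][Si:1](C)(C)C`. The step drawn here, read from left to right, is a 1,3-shift of a silyl group from nitrogen to oxygen.

The left-hand molecule is a lactam whose four-membered ring holds one nitrogen and three carbons. The ring carbon beside the carbonyl carbon carries an acetyl group and one hydrogen, and the remaining ring carbon is a methylene group that closes the ring to the nitrogen. N8 has three partners: Si1, C2 and that methylene carbon. C2 is doubly bonded to O4 and singly bonded to N8. The right-hand molecule is a silyl imidate, again with a four-membered ring of one nitrogen and three carbons, and that ring now contains a carbon-nitrogen double bond. Si1 is bonded to O4 on this side, and O4 links it to C2. The new bond is Si1-O4, and Si1-N8 is lost. N8-C2 rises to a double bond, and C2-O4 drops to a single bond. N8 bears neither silicon nor hydrogen on the right, and its only partners are C2 and the methylene carbon.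

One set of geometries, optimised at B3LYP-D3(BJ)/def2-SVP, serves both levels; electronic energies in the gas phase are used throughout; reaction energies are differences between the reactant and the product, each at its lowest located minimum. At B3LYP-D3(BJ)/def2-SVP this step's reaction energy is 14.5 kcal/mol; at B3LYP-D3(BJ)/def2-TZVP it is 12.6 kcal/mol; the shift is -1.9 kcal/mol. For this class (198 counted steps), the shift has a median of -1.7 kcal/mol, eight of ten from -2.3 kcal/mol to -1.5 kcal/mol; this step, one of those counted, lies inside that span. Given a further step of the class, the estimate of the reaction energy at B3LYP-D3(BJ)/def2-TZVP is the value at B3LYP-D3(BJ)/def2-SVP less 1.7 kcal/mol, give or take 0.6 kcal/mol, as far as that span reaches from the median; that margin is on the change of level alone. Applied to this step, the rule turns 14.5 kcal/mol into 12.8 kcal/mol (less 1.7 kcal/mol); the value computed at B3LYP-D3(BJ)/def2-TZVP is 12.6 kcal/mol, 0.2 kcal/mol away, inside the margin.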